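Student: How does this cyanate become an isocyanate, and what does the path look like from one end to the other?

Tutor: Take the bonds as the reaction draws them, `CC(C)(C)/[CH:4]=[CH:1]/[C:2](C)(C)[O:3][C:8]#[N:5]>>CC(C)(C)[C@H:4]([CH:1]=[C:2](C)C)[N:5]=[C:8]=[O:3]`: N5-C4 forms and O3-C2 breaks. Let us go through the atoms patiently, one side at a time. On the left, C4 carries a tert-butyl group and a hydrogen, and a double bond joins it to C1. C1 is joined to C2, which carries two methyl groups and O3. O3 is joined to C8, and a triple bond joins C8 to N5. On the right, N5 sits on C4, and the chain N5, C8, O3 is held by two double bonds. Other bonds change as well. C1-C4 drops to a single bond, and C2-C1 rises to a double bond. C8-O3 rises to a double bond, and N5-C8, drawn triple on the left, stands double on the right. C4 now carries four different groups: the tert-butyl group, a hydrogen, N5 and C1. At the transition state the reacting atoms form a ring of six atoms: C2, O3, C8, N5, C4 and C1.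

As drawn, from left to right, this step is a [3,3]-sigmatropic rearrangement of an allylic cyanate or thiocyanate to an isocyanate or isothiocyanate.

The drawing shows the two ends of the step and leaves the path between them open. Two things remain to be settled: where the transition state lies, and in what order the bonds change. We can walk the path from the reactant end to find out. Two conventions for what comes: unless the sentence names something else, read every energy as electronic energy at B3LYP-D3(BJ)/def2-SVP in the gas phase and every barrier as measured from the minimum at the reactant end of the path; and by bond order is meant the Wiberg bond order in the IAO basis.

Keep your eye on N5-C4 and O3-C2: 1% of the way along the stretch of the path in which the bonds change, the electronic energy at B3LYP-D3(BJ)/def2-SVP in the gas phase lies 4.1 kcal/mol above the minimum at the reactant end of the path; N5-C4 measures 2.93 Å (bond order 0.01), O3-C2 measures 1.59 Å (0.70).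

Do N5-C4 and O3-C2 change together, or one after the other? Along the path N5-C4 lags behind O3-C2. O3-C2 reaches half of its change at 22% of the stretch of the path in which the bonds change, and N5-C4 reaches half of its change at 71% of that stretch.

How much of the stretch lies before the transition state? 33% of that stretch lies before the transition state.

And judged by the bond orders, where does the transition state stand? Early or late is judged here by the bond orders: on average the two forming and breaking bonds have come 40% of their way at the transition state (early under 40%, late over 60%), which makes it central; the place on the way, in per cent of the stretch, is a second measure.

The climb to that saddle point comes out as a barrier that comes to 8.6 kcal/mol above the minimum at the reactant end of the path, in electronic energy at B3LYP-D3(BJ)/def2-SVP in the gas phase. Beside it stands a barrier that comes to 14.5 kcal/mol above the minimum at the reactant end of the path, in electronic energy at ωB97M-V/def2-TZVP//B3LYP-D3(BJ)/def2-SVP in the gas phase.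

At the transition state, N5-C4 and O3-C2 are again the bonds to look at: 33% of the way along the stretch of the path in which the bonds change, the electronic energy at B3LYP-D3(BJ)/def2-SVP in the gas phase lies 8.6 kcal/mol above the minimum at the reactant end of the path; N5-C4 measures 2.60 Å (bond order 0.13), O3-C2 measures 2.13 Å (0.25).

At 33% of that stretch the path is not yet at its end: the energy there lies 36.8 kcal/mol above the minimum at the product end of the path. The step has a reaction energy that comes to -28.2 kcal/mol between the minima at the two ends of the path, in electronic energy at B3LYP-D3(BJ)/def2-SVP in the gas phase.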